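An acetyl group and a carbon with two hydroxyl groups sit on either side of the reacting oxygen in the step `C[C:3](=O)[O:4][CH:2](O)O>>C[CH:3]=O.O[C:2](O)=[O:4]`. The class of this step gathers steps that start from one molecule, drawn from two public data sets and recomputed alike, in each of which, as here, a carbon-hydrogen bond forms, a carbon-hydrogen bond breaks, a carbon-oxygen bond breaks and a carbon-oxygen single bond becomes a double bond. Of a structure only the changing bonds, and which of them have an atom in common, decide on membership; 9 non-hydrogen atoms is the largest member's size. The starting molecule is an acetate ester with no charge drawn on any atom. Its carbonyl carbon C3 carries a methyl group and a doubly bonded oxygen, and its single-bonded oxygen O4 links C3 to C2. C2 carries two hydroxyl groups, one hydrogen, H2, and O4. The hydrogen H2 is the atom that changes carbons: H2-C2 breaks and C3-H2 forms. Of the two single bonds at O4, C3-O4 breaks and C2-O4 rises to a double bond. One molecule goes in and two come out. At the saddle point C3, H2, C2 and O4 form a ring of four atoms. C3 now bears a hydrogen in place of the ester oxygen: this product is acetaldehyde, `CC=O`. C2 now bears a carbonyl oxygen in place of its hydrogen: the other product is carbonic acid, `O=C(O)O`. Barriers from the minimum at the reactant end of the path, in electronic energy, in the gas phase, on geometries optimised at B3LYP-D3(BJ)/def2-SVP. This step's barrier reads 60.6 kcal/mol at B3LYP-D3(BJ)/def2-SVP and 62.2 kcal/mol at ωB97M-V/def2-TZVP, a move by +1.6 kcal/mol. In its class, 64 steps computed alike, the same change comes to +2.5 kcal/mol in the median and to between +1.3 kcal/mol and +4.9 kcal/mol in eight of ten: this step lies inside that span. Take the barrier at B3LYP-D3(BJ)/def2-SVP of a next step computed alike and add the median of its class; the barrier at ωB97M-V/def2-TZVP should lie within 2.4 kcal/mol of that: of the steps counted, eight of ten or more bear that out. On this step itself the barrier at B3LYP-D3(BJ)/def2-SVP lies 1.6 kcal/mol from the one at ωB97M-V/def2-TZVP; the median added brings it to 63.1 kcal/mol, 0.9 kcal/mol away: within the allowance. This step is one of the 64 steps counted.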